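`[CH:8]#[N+:9][CH2-:2].C[C:4](C)=[CH:7]C(F)(F)F`

Two methyl groups sit on C4 of the alkene `C[C:4](C)=[CH:7]C(F)(F)F`, and C7 carries a trifluoromethyl group and one hydrogen. In the second alkene, `C[C:4](C)=[CH:7]Oc1ccccc1`, C4 is the same and C7 carries a phenoxy group, joined through its oxygen. Both meet the same partner, `[CH:8]#[N+:9][CH2-:2]`, with C2 as a methylene end and C8 bearing one hydrogen. The one change stands directly on C7, an atom that gains a bond.

What happens to these molecules? The trifluoromethyl member is drawn as `[CH:8]#[N+:9][CH2-:2].C[C:4](C)=[CH:7]C(F)(F)F>>C[C:4]1(C)[CH2:2][N:9]=[CH:8][C@H:7]1C(F)(F)F`, and the phenoxy member closes its ring the same way. C8-C7 forms and C2-C4 forms, in the same step. Each product holds a five-membered ring.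

How should the group on C7 act on the barrier? The forecaster reasoned that the partner would be an electron-rich one giving electrons to the alkene. The trifluoromethyl group was thought to pull electrons out of the double bond and to make C4 the natural site of attack by C2. The forecaster expected the phenoxy oxygen to push electrons into the double bond and onto C4, and it reasoned that C2 would then meet a mismatched carbon. The forecaster concluded that the trifluoromethyl member would have the lower barrier. It also guessed the size of the gap.

Here the level is ωB97M-V/def2-TZVP//B3LYP-D3(BJ)/def2-SVP in the gas phase, energies are told in electronic energy and a barrier is measured from the separated molecules, save where something else is named. On the ranking of the two barriers, the blind forecast that the trifluoromethyl member would have the lower barrier holds: the barrier in electronic energy above the separated molecules at ωB97M-V/def2-TZVP//B3LYP-D3(BJ)/def2-SVP in the gas phase for the trifluoromethyl member, 7.8 kcal/mol, is lower than that for the phenoxy member, 11.9 kcal/mol. The blind forecast of 5.0 kcal/mol for the gap by which the trifluoromethyl member would lie below the other, both barriers taken in electronic energy above the separated molecules at ωB97M-V/def2-TZVP//B3LYP-D3(BJ)/def2-SVP in the gas phase, came out 0.9 kcal/mol too large, which counts as a hit.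

In the calculation, the barrier in electronic energy above the separated molecules at ωB97M-V/def2-TZVP//B3LYP-D3(BJ)/def2-SVP in the gas phase of the phenoxy member lies 4.1 kcal/mol above that of the trifluoromethyl member. For comparison, the barrier in electronic energy above the separated molecules at B3LYP-D3(BJ)/def2-SVP in the gas phase for the trifluoromethyl member, 4.3 kcal/mol, is lower than that for the phenoxy member, 8.5 kcal/mol.

What do the two transition states look like? The bond orders are of Wiberg's kind, in the IAO basis and the charges are IAO charges, at B3LYP-D3(BJ)/def2-SVP. The transition state is early in both members. The group sits at one end of C8-C7, the bond to ask about beside C2-C4. C2-C4 and C8-C7 are about equally far along at the transition state of the trifluoromethyl member, and at the transition state of the phenoxy member, C2-C4 and C8-C7 are about equally far along. The two members are about the same in the mean share of their change in bond order that the two forming bonds have made and the synchronicity, all at the transition state.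

Where does the step end? As computed, the reaction energy in electronic energy between the separate, relaxed molecules of the two sides at ωB97M-V/def2-TZVP//B3LYP-D3(BJ)/def2-SVP in the gas phase for the trifluoromethyl member, -74.9 kcal/mol, is lower than that for the phenoxy member, -72.2 kcal/mol.

What can be read from the charges on the four reacting carbons? The group stands on C7, and the charge there is the next question. Looking at the atom that bears the group, the charge on C7 at the transition state of the phenoxy member, 0.03 e, is more positive than that at the transition state of the trifluoromethyl member, -0.23 e. Its neighbour in the double bond comes next: the charge on C4 at the transition state of the trifluoromethyl member, 0.02 e, is more positive than that at the transition state of the phenoxy member, -0.03 e. On the partner, the methylene end is bound for C4: the charge on C2 at the transition state of the trifluoromethyl member, -0.24 e, is more negative than that at the transition state of the phenoxy member, -0.21 e. The remaining carbon is the one bound for C7: the charge on C8 at the transition state of the trifluoromethyl member, -0.09 e, is more positive than that at the transition state of the phenoxy member, -0.15 e.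

Does the charge on C8 go along with the barrier here?

In this pair the lower barrier in electronic energy above the separated molecules at ωB97M-V/def2-TZVP//B3LYP-D3(BJ)/def2-SVP in the gas phase goes with the less negative charge on C8 at the transition state.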